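Nitrone plus alkyne, notes for later. Start with what is drawn. In `C/[N+:5]([O-:6])=[CH:2]/c1cccc(C(F)(F)F)c1` C2 carries one hydrogen and a phenyl ring with a trifluoromethyl group in the meta position, and C2 is double-bonded to N5. N5 carries a methyl group and O6; it has the formal plus charge and O6 has the formal minus charge. In `FC[C:1]#[CH:9]` the triple bond runs between C1 and C9. C1 carries the fluoromethyl group, and C9 carries a hydrogen.

The nitrone brings two reacting ends, C2 and O6, and the alkyne brings two, C1 and C9. That makes two ways to pair them, and both close a five-membered ring of C2, N5, O6 and the two alkyne carbons. One way is drawn as `C/[N+:5]([O-:6])=[CH:2]/c1cccc(C(F)(F)F)c1.FC[C:1]#[CH:9]>>C[N:5]1[O:6][C:1](CF)=[CH:9][C@@H:2]1c1cccc(C(F)(F)F)c1`: C2-C9 forms and O6-C1 forms. This is the substituted carbon at oxygen path. The other way is drawn as `C/[N+:5]([O-:6])=[CH:2]/c1cccc(C(F)(F)F)c1.FC[C:1]#[CH:9]>>C[N:5]1[O:6][CH:9]=[C:1](CF)[C@H:2]1c1cccc(C(F)(F)F)c1`: C2-C1 forms and O6-C9 forms. This is the substituted carbon at carbon path. On both, C2-N5 drops to a single bond, and C1-C9 is drawn triple on the starting side and double on the product side.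

What would one expect from the structures? The forecaster reasoned that C2 would find the open terminal C9 an easier partner than C1. It expected that the fluoromethyl group and the aryl ring would be forced toward each other if C2 bonded to C1. The forecaster thought that the fluoromethyl group would act by induction alone, and that the alkyne would behave like an ordinary alkyl-substituted terminal alkyne. It reasoned that the larger orbital coefficient would sit on C9, and that this would match C2. The forecaster expected that the two effects would point the same way, and that the substituted carbon at oxygen path would have the lower barrier. It judged that the fluoromethyl group would narrow the preference, and that a clear gap should still remain between the two paths.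

Unless something else is named, barriers are counted from the separated molecules and given in electronic energy, in the gas phase, at ωB97M-V/def2-TZVP//B3LYP-D3(BJ)/def2-SVP. The blind forecast that the substituted carbon at oxygen path would have the lower barrier does not hold: the barrier in electronic energy above the separated molecules at ωB97M-V/def2-TZVP//B3LYP-D3(BJ)/def2-SVP in the gas phase on the substituted carbon at oxygen path, 12.5 kcal/mol, is higher than that on the substituted carbon at carbon path, 11.4 kcal/mol. As to the size of the gap, the blind forecast of 2.0 kcal/mol for the gap by which the substituted carbon at oxygen path would lie below the other, both barriers taken in electronic energy above the separated molecules at ωB97M-V/def2-TZVP//B3LYP-D3(BJ)/def2-SVP in the gas phase, came out 3.1 kcal/mol too large.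

Now the structures of the two saddle points. The bond orders are of Wiberg's kind, in the IAO basis, at B3LYP-D3(BJ)/def2-SVP. In both, the reacting atoms form a ring of five atoms. The optimised saddle point of the oxygen-bound case has C2-C9 at 2.15 Å and O6-C1 at 2.10 Å at the transition state of the substituted carbon at oxygen path. In bond order, C2-C9 stands at 36% of its change in bond order, and O6-C1 stands at 29% of its change in bond order.

Turning to the rival pairing, the calculation has C2-C1 at 2.23 Å and O6-C9 at 2.00 Å at the transition state of the substituted carbon at carbon path. Here C2-C1 stands at 31% of its change in bond order, and O6-C9 stands at 34% of its change in bond order. O6-C9 and C2-C1 are about equally far along at the transition state of the substituted carbon at carbon path. Where do the two saddle points stand between start and product? The transition state is early in both paths.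

With both structures in hand, back to the energies: the barrier in electronic energy above the separated molecules at ωB97M-V/def2-TZVP//B3LYP-D3(BJ)/def2-SVP in the gas phase of the substituted carbon at oxygen path lies 1.1 kcal/mol above that of the substituted carbon at carbon path. The substituted carbon at carbon path is favoured over the substituted carbon at oxygen path, of the paths computed. For the two products, the reaction energy in electronic energy between the separate, relaxed molecules of the two sides at ωB97M-V/def2-TZVP//B3LYP-D3(BJ)/def2-SVP in the gas phase on the substituted carbon at carbon path, -49.8 kcal/mol, and that on the substituted carbon at oxygen path, -48.9 kcal/mol, are about the same. A last thing for later, on the method behind the geometries: the barrier in electronic energy above the separated molecules at B3LYP-D3(BJ)/def2-SVP in the gas phase on the substituted carbon at oxygen path, 8.5 kcal/mol, is higher than that on the substituted carbon at carbon path, 6.5 kcal/mol.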